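I look at the groups on the labelled atoms of this reaction: `o1c(C)c(Cn2c3ccc(cc3cc2)C[CH:6]OC(C)C)nc1-c1ccc(cc1)C(F)(F)F.COC(=O)[CH:2]=[CH2:4]>>o1c(C)c(Cn2ccc3cc(ccc32)C[C@H:6](OC(C)C)[CH2:4][CH:2]C(OC)=O)nc1-c1ccc(C(F)(F)F)cc1`. C6 carries one hydrogen, the oxygen of an isopropyl ether, and a methylene group that joins it to the benzene ring of the indole. C4 is the terminal methylene carbon of the methyl acrylate. C2 is its neighbour, and C2 carries the ester group. The oxazole ring and the trifluoromethyl group of the substrate bear no label.

The drawing shows an addition of a carbon radical to an alkene with an acceptor group.

Now I read off the bonds. One new bond forms, C6-C4. C4-C2 drops to a single bond. No other bond forms or breaks as drawn. The unpaired electron is drawn on C6 on the left and on C2 on the right. In the product, C6 bears C4, the oxygen, the methylene group and one hydrogen, and the drawing gives it a defined configuration.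

How far apart are C6 and C4 at the transition state? The computed structure shows C6-C4 measuring 2.34 Å at the saddle point, beside C6-C4 measuring 1.54 Å at the product end. And what about the double bond of the acrylate? I line up C4-C2 measuring 1.33 Å at the reactant end, C4-C2 measuring 1.35 Å at the saddle point and C4-C2 measuring 1.48 Å at the product end.

Now I turn to the energy, and I fix the convention: barriers start from the complex of the two partners, as gas-phase electronic energy. The neural network potential OrbMol v2 provided the energies and structures. How high is the barrier? For this addition I write down a barrier that comes to 1.3 kcal/mol. Where does the step land? I note a reaction energy of -26.4 kcal/mol between the path's two minima. The start is one located arrangement of the partners, in one conformer, which need not be the lowest. The potential approximates ωB97M-V with def2-TZVPD.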